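Note to self on this pair, structures first. The propyl member as drawn: `CC[C:8]#[N+:4][CH2-:5].CCC/[CH:3]=[CH:9]\C>>CCC[C@H:3]1[C:8](CC)=[N:4][CH2:5][C@H:9]1C`. The alkene `C/[CH:9]=[CH:3]\CCC` has a propyl group on C3 and a methyl on C9, the two ends of its double bond. The partner `CC[C:8]#[N+:4][CH2-:5]` has an ethyl on C8 and a bare methylene end at C5, with the formal negative charge on C5 and the formal positive charge on N4. The other member swaps the propyl on C3 for a propanoyl group, giving `C/[CH:9]=[CH:3]\C(=O)CC`, and keeps the same partner. Nothing else in the pair differs. C8-C3 forms at C3, so the group that varies sits directly on an atom that gains a bond, and C5-C9 forms at its neighbour C9. The product `CCC[C@H]1C(CC)=NC[C@H]1C` is a five-membered ring.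

The forecaster reasoned that C5 would be a strongly nucleophilic end, with the barrier set by how well the alkene could accept density from it. Alkyl groups on the double bond should neither lower its accepting orbital nor stabilise charge on C3. The forecaster argued that the carbonyl would pull density out of the double bond and carry any charge developing on C3 onto its oxygen. The forecaster expected the propanoyl member to have the lower barrier, by a gap typical of swapping an alkyl group for a conjugating carbonyl.

The setting, unless another is named: electronic energy, ωB97M-V/def2-TZVP//B3LYP-D3(BJ)/def2-SVP, the gas phase, with a barrier measured from the separated molecules. The blind forecast that the propanoyl member would have the lower barrier holds: the barrier in electronic energy above the separated molecules at ωB97M-V/def2-TZVP//B3LYP-D3(BJ)/def2-SVP in the gas phase for the propyl member, 8.5 kcal/mol, is higher than that for the propanoyl member, 1.1 kcal/mol. On the size of the gap, the blind forecast of 6.0 kcal/mol for the gap by which the propanoyl member would lie below the other, both barriers taken in electronic energy above the separated molecules at ωB97M-V/def2-TZVP//B3LYP-D3(BJ)/def2-SVP in the gas phase, came out 1.4 kcal/mol too small, which counts as a hit. In the calculation, the barrier in electronic energy above the separated molecules at ωB97M-V/def2-TZVP//B3LYP-D3(BJ)/def2-SVP in the gas phase of the propyl member lies 7.4 kcal/mol above that of the propanoyl member. The calculation adds that the barrier in electronic energy above the separated molecules at B3LYP-D3(BJ)/def2-SVP in the gas phase for the propanoyl member, -1.9 kcal/mol, is lower than that for the propyl member, 5.8 kcal/mol.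

Now the transition states. The bond orders are of Wiberg's kind, in the IAO basis and the charges are IAO charges, at B3LYP-D3(BJ)/def2-SVP. The transition state is early in both members. The changed group stands on C3, and the bond to look at now is C8-C3: C8-C3 at the transition state of the propyl member, 2.41 Å, is shorter than that bond at the transition state of the propanoyl member, 2.55 Å. Then the other new bond, at the neighbouring carbon: C5-C9 at the transition state of the propanoyl member, 2.40 Å, is shorter than that bond at the transition state of the propyl member, 2.51 Å.

Next, each member on its own. C8-C3 at the transition state of the propyl member, 2.41 Å, is shorter than C5-C9, 2.51 Å, and C8-C3 and C5-C9 are about equally far along at the transition state of the propyl member. Over to the other member: C5-C9 at the transition state of the propanoyl member, 2.40 Å, is shorter than C8-C3, 2.55 Å.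

Charges on the reacting carbons, beginning with the atom that carries the group: the charge on C3 at the transition state of the propyl member, -0.15 e, is more positive than that at the transition state of the propanoyl member, -0.22 e. At the other end of the double bond, the charge on C9 at the transition state of the propyl member, -0.17 e, is more negative than that at the transition state of the propanoyl member, -0.10 e. On the methylene end, the charge on C5 at the transition state of the propanoyl member, -0.25 e, and that at the transition state of the propyl member, -0.25 e, are about the same. For the end of the step, the reaction energy in electronic energy between the separate, relaxed molecules of the two sides at ωB97M-V/def2-TZVP//B3LYP-D3(BJ)/def2-SVP in the gas phase for the propanoyl member, -76.3 kcal/mol, is higher than that for the propyl member, -77.5 kcal/mol.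

Does the C5-C9 distance at the transition state go along with the barrier here?

In this pair the lower barrier in electronic energy above the separated molecules at ωB97M-V/def2-TZVP//B3LYP-D3(BJ)/def2-SVP in the gas phase goes with the shorter C5-C9 distance at the transition state.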